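On seeing `[CH:4]#[N+:8][CH2-:3].C[C:5](C(F)F)=[CH2:7]>>C[C@:5]1(C(F)F)[CH:4]=[N:8][CH2:3][CH2:7]1`, the forecaster thought of a very reactive dipole meeting an alkene activated by its fluorinated substituent. As drawn, from left to right, this step is a 1,3-dipolar cycloaddition of a nitrile ylide to an alkene. Partner A is `[CH:4]#[N+:8][CH2-:3]`, which bears C3, C4 and N8, and partner B is `[CH2:7]=[C:5](C)C(F)F`, which bears C5 and C7. In partner A the chain runs from C4, a carbon with one hydrogen, through N8 to C3, a methylene end with the formal negative charge, while N8 bears the formal positive charge. In partner B the double bond joins C7, a methylene end, to C5, which carries a methyl group and a difluoromethyl group. Two bonds form, C3-C7 and C4-C5, and C5-C7 drops to a single bond while C4-N8 drops from a triple to a double bond. The drawn product `C[C@]1(C(F)F)C=NCC1` is a five-membered ring with one nitrogen atom, and the methyl and difluoromethyl groups stay on one ring carbon.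

The forecaster reasoned that C3 should be the most nucleophilic site of the dipole, with its occupied orbital high in energy and localized mainly there, but was probably mistaken about the site, which in a simple nitrile ylide is usually the nitrile carbon, here C4. It reasoned that C7 should be the more accessible and more electrophilic end of the alkene, and that the difluoromethyl group should enhance that polarization. The forecaster expected C3-C7 to sit near the usual distance of a partly formed bond at the transition state. C4-C5 was expected to be noticeably longer there, because it would join what the forecaster took for the less nucleophilic carbon of the dipole to a fully substituted carbon. Both forming bonds should still be long, and the transition state should be early, with a small degree of bond formation. The forecaster judged that such a reactive pair should face a barrier from the complex below that of unactivated partners, and that the substitution at C5 should raise it slightly.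

The geometry comes first. The calculation locates a saddle point with a single imaginary frequency of 353i cm-1. The optimised structure has a C4-C5 distance of 2.43 Å at the transition state, and the forecast of 2.65 Å for C4-C5 was 0.22 Å too long. On the other forming bond, the same structure shows a C3-C7 distance of 2.49 Å, and the forecast of 2.20 Å for C3-C7 was 0.29 Å too short. C4-C5 at the transition state, 2.43 Å, is shorter than C3-C7, 2.49 Å. Closing the ring takes these distances on to a C4-C5 distance of 1.53 Å at the product end of the path and a C3-C7 distance of 1.55 Å.

How far has bonding come at this geometry? Bond orders are Wiberg bond orders in the IAO basis and charges are IAO charges, at B3LYP-D3(BJ)/def2-SVP. The saddle point carries a C4-C5 bond order of 0.21 at the transition state and a C3-C7 bond order of 0.24. In the framework of the partners it also has a C5-C7 bond order of 1.65 and an N8-C3 bond order of 1.46. Counted over the path, C4-C5 stands at 22% of its change in bond order and C3-C7 stands at 24% of its change in bond order. The two forming bonds have made 23% of their change in bond order on average, and the blind forecast that the transition state would be early holds: this is an early transition state. As for the timing, along the path the bonds change in one stage, and along the path C3-C7 and C4-C5 change together. The calculation adds a synchronicity of 0.95 at the transition state, and C3-C7 and C4-C5 are about equally far along at the transition state. C4-C5 makes up 46% of the stretching of the two forming bonds in the imaginary mode, and C3-C7 makes up 54% of the stretching of the two forming bonds in the imaginary mode.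

Which way does charge move between the partners? Partner A has the HOMO of partner A at -5.8 eV at B3LYP-D3(BJ)/def2-SVP and the LUMO of partner A at -0.5 eV at B3LYP-D3(BJ)/def2-SVP. Partner B has the HOMO of partner B at -7.6 eV at B3LYP-D3(BJ)/def2-SVP and the LUMO of partner B at -0.4 eV at B3LYP-D3(BJ)/def2-SVP. On the orbital side, the gap from the HOMO of partner A to the LUMO of partner B at B3LYP-D3(BJ)/def2-SVP, 5.4 eV, is smaller than the gap from the HOMO of partner B to the LUMO of partner A at B3LYP-D3(BJ)/def2-SVP, 7.2 eV. Partner A has given up 0.11 e of charge at the transition state, and partner B has taken up 0.11 e of charge at the transition state.

The cost of reaching this geometry is the next question. Unless something else is named, an energy here is an electronic energy at ωB97M-V/def2-TZVP on geometries from B3LYP-D3(BJ)/def2-SVP in the gas phase and a barrier is counted from the complex of the two partners. Distortion and interaction form one balance: the 10.3 kcal/mol of electronic energy to distort partner A, the 5.9 kcal/mol of electronic energy to distort partner B and the electronic interaction energy of -12.2 kcal/mol between them add up to the barrier of 4.0 kcal/mol in electronic energy above the separated molecules at B3LYP-D3(BJ)/def2-SVP in the gas phase. The other starting point gives a barrier that comes to 8.7 kcal/mol in electronic energy above the complex of the two partners at B3LYP-D3(BJ)/def2-SVP in the gas phase. One caution: in a basis of this size each partner borrows the other's basis functions once the two are close, which lowers the complex and the transition state by a few kcal/mol against the separated molecules (basis-set superposition). Turning to the medium, going from the gas phase to a conductor-like polarizable continuum model of acetonitrile at B3LYP-D3(BJ)/def2-SVP, in electronic energy, raises the barrier, counted from the separated molecules, by 1.7 kcal/mol. For the other solvent, going from the gas phase to the SMD (solvation model based on density) continuum model of toluene at B3LYP-D3(BJ)/def2-SVP, in electronic energy, moves the barrier, counted from the separated molecules, by 0.3 kcal/mol: the two values count as about the same. Over the whole step the calculation finds a reaction energy of -72.8 kcal/mol in electronic energy between the minima at the two ends of the path at ωB97M-V/def2-TZVP//B3LYP-D3(BJ)/def2-SVP in the gas phase. The climb from the complex remains. The step faces a barrier that comes to 9.9 kcal/mol in electronic energy above the complex of the two partners at ωB97M-V/def2-TZVP//B3LYP-D3(BJ)/def2-SVP in the gas phase. The blind forecast of 9.0 kcal/mol for the barrier in electronic energy above the complex of the two partners at ωB97M-V/def2-TZVP//B3LYP-D3(BJ)/def2-SVP in the gas phase was 0.9 kcal/mol too low, which counts as a hit.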